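In `C[C:8]#[N+:7][CH-:10]/[CH:4]=[C:1](/c1ncco1)[CH3:6]>>C/[CH:8]=[N:7]/[CH:10]=[CH:4]\[C:1](c1ncco1)=[CH2:6]` I have to make H6-C8 and break H6-C6. The step drawn here, read from left to right, is a [1,6] shift of hydrogen from a methyl group, cis to the dipole on the far carbon of the vinyl group, to the nitrile carbon of a C-vinyl nitrile ylide, giving a 2-azatriene.

I read the chain atom by atom. C6 is the methyl carbon on C1, and H6 is one of its hydrogens. C1 also carries the five-membered ring with its nitrogen and oxygen. C1 is double-bonded to C4, C4 is joined to C10, C10 is joined to N7, and N7 is joined to C8. C8 carries the other methyl group. So H6 has to pass from one end of a chain of six atoms to the other end. As drawn, N7 has the formal plus charge and C10 has the formal minus charge. The product as drawn has no formal charges. C6-C1 rises to a double bond. C4-C10 rises to a double bond. C1-C4 drops to a single bond. N7-C8 drops from a triple to a double bond.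

Now I turn to energies. The saddle point and the minima on both sides were optimised at B3LYP-D3(BJ)/def2-SVP. Every other level here is a single point on those structures. That leaves three open questions. How high is the saddle point above the reactant end? What does each single point give? How far does each barrier stand from the value at the level of the optimisation?

The level is B3LYP-D3(BJ)/def2-SVP in the gas phase, the energies are given in electronic energy and a barrier is counted from the minimum at the reactant end of the path, unless something else is named. The calculation gives a barrier that comes to 12.3 kcal/mol above the minimum at the reactant end of the path, in electronic energy at B3LYP-D3(BJ)/def2-SVP in the gas phase.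

I keep the structures and change the level. With the first single point I get a barrier that comes to 13.4 kcal/mol above the minimum at the reactant end of the path, in electronic energy at B3LYP/6-31G(d)//B3LYP-D3(BJ)/def2-SVP in the gas phase. The second yields a barrier that comes to 10.6 kcal/mol above the minimum at the reactant end of the path, in electronic energy at PBE0-D3(BJ)/def2-SVP//B3LYP-D3(BJ)/def2-SVP in the gas phase. From the third I read a barrier that comes to 11.0 kcal/mol above the minimum at the reactant end of the path, in electronic energy at PBE0-D3(BJ)/def2-TZVP//B3LYP-D3(BJ)/def2-SVP in the gas phase. The fourth has a barrier that comes to 14.2 kcal/mol above the minimum at the reactant end of the path, in electronic energy at M06-2X/6-311+G(d,p)//B3LYP-D3(BJ)/def2-SVP in the gas phase. The last of the five comes out with a barrier that comes to 12.9 kcal/mol above the minimum at the reactant end of the path, in electronic energy at ωB97X-D/6-311+G(d,p)//B3LYP-D3(BJ)/def2-SVP in the gas phase.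

Now I look at the other end of the path, the neutral chain against the starting ylide. Where the structures were optimised, I find a reaction energy that comes to -12.6 kcal/mol between the minima at the two ends of the path, in electronic energy at B3LYP-D3(BJ)/def2-SVP in the gas phase. The first single point has a reaction energy that comes to -13.8 kcal/mol between the minima at the two ends of the path, in electronic energy at B3LYP/6-31G(d)//B3LYP-D3(BJ)/def2-SVP in the gas phase. The second yields a reaction energy that comes to -12.5 kcal/mol between the minima at the two ends of the path, in electronic energy at PBE0-D3(BJ)/def2-SVP//B3LYP-D3(BJ)/def2-SVP in the gas phase. I read a reaction energy that comes to -14.4 kcal/mol between the minima at the two ends of the path, in electronic energy at PBE0-D3(BJ)/def2-TZVP//B3LYP-D3(BJ)/def2-SVP in the gas phase from the third. The fourth comes out with a reaction energy that comes to -17.9 kcal/mol between the minima at the two ends of the path, in electronic energy at M06-2X/6-311+G(d,p)//B3LYP-D3(BJ)/def2-SVP in the gas phase. The fifth has a reaction energy that comes to -18.7 kcal/mol between the minima at the two ends of the path, in electronic energy at ωB97X-D/6-311+G(d,p)//B3LYP-D3(BJ)/def2-SVP in the gas phase.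

That leaves the last question, and I take the barriers one by one in the same order. In electronic energy in the gas phase, the change from B3LYP-D3(BJ)/def2-SVP to B3LYP/6-31G(d)//B3LYP-D3(BJ)/def2-SVP raises the barrier, counted from the minimum at the reactant end of the path, by 1.1 kcal/mol. Next, in electronic energy in the gas phase, the change from B3LYP-D3(BJ)/def2-SVP to PBE0-D3(BJ)/def2-SVP//B3LYP-D3(BJ)/def2-SVP lowers the barrier, counted from the minimum at the reactant end of the path, by 1.7 kcal/mol. For the third single point, in electronic energy in the gas phase, the change from B3LYP-D3(BJ)/def2-SVP to PBE0-D3(BJ)/def2-TZVP//B3LYP-D3(BJ)/def2-SVP lowers the barrier, counted from the minimum at the reactant end of the path, by 1.3 kcal/mol. Then, in electronic energy in the gas phase, the change from B3LYP-D3(BJ)/def2-SVP to M06-2X/6-311+G(d,p)//B3LYP-D3(BJ)/def2-SVP raises the barrier, counted from the minimum at the reactant end of the path, by 1.9 kcal/mol. Finally, in electronic energy in the gas phase, the change from B3LYP-D3(BJ)/def2-SVP to ωB97X-D/6-311+G(d,p)//B3LYP-D3(BJ)/def2-SVP moves the barrier, counted from the minimum at the reactant end of the path, by 0.6 kcal/mol: the two values count as about the same.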